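The forecaster had the two drawings, the list of bonds that change, and the method to be used. It had no number from the calculation. The starting material is `C[c:3]1[nH][n:6](C)[c:9](=[O:8])[c:5]1O`, a five-membered ring holding two neighbouring nitrogens, a carbonyl carbon C9 with its oxygen O8, a hydroxyl-bearing carbon C5, and a methyl-bearing carbon C3. With the labels written in, it reads `C[c:3]1[nH][n:6](C)[c:9](=[O:8])[c:5]1O`. The product is `CN1NC1(C)C(O)=C=O`, in labelled form `C[C:3]1([C:5](O)=[C:9]=[O:8])N[N:6]1C`. In it N6, still carrying its own methyl group, sits in a three-membered ring with the other nitrogen and C3. What used to be the carbonyl end of the ring now hangs off C3 as an open chain, C5 to C9 to O8, drawn with two double bonds in a row.

Read off the drawings, two bonds carry the change. N6-C9 breaks and opens the five-membered ring. N6-C3 forms and closes the three-membered one. The atoms that take part in this shift, N6, C3, C5 and C9, make a ring of four at the transition state.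

From that much the forecaster reasoned toward a barrier. It argued that the stabilised five-membered ring would be destroyed, that a three-membered ring would have to be built, and that a ketene end would be produced as well. The forecaster judged the two methyl groups to be spectators. It thought the hydroxyl group on C5 and the bridging nitrogen would give only slight help. The barrier was therefore expected to be very high.

On the look of the transition state, the forecaster reasoned that so costly a step should have a saddle point like the product. It pictured N6-C9 as mostly gone and expected N6-C3 to be largely made. For the forming bond the forecaster reasoned that N6 and C3 start with only one atom between them, so that this contact would not need to contract a great deal. For the breaking bond the forecaster assumed a short amide-like start and expected a considerable stretch by the saddle point.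

Now to the geometry that the calculation gives, starting with the new bond. At the saddle point it finds N6-C3 measuring 1.75 Å at the transition state, on the way to N6-C3 measuring 1.43 Å at the product end of the path. On this distance, the blind forecast of 1.75 Å for N6-C3 at the transition state is exactly the calculated value and counts as a hit. The bond that opens the ring comes next. The calculation has N6-C9 measuring 1.38 Å at the reactant end of the path and then N6-C9 measuring 1.69 Å at the transition state. On this second distance, the forecast of 1.95 Å for N6-C9 is 0.26 Å longer than the calculated value.

The saddle point itself is identified by a single imaginary frequency of 688i cm-1. Within that motion, N6-C3 makes up 86% of the stretching of the two forming and breaking bonds in the imaginary mode. As for the course of the path, the path runs in one stage, and along the path N6-C3 and N6-C9 change together.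

How far each bond has come is a question of bond orders, and a word on their definition is needed: the bond orders are of Wiberg's kind, in the IAO basis and the charges are IAO charges, at B3LYP-D3(BJ)/def2-SVP. The calculation gives an N6-C3 bond order of 0.55 at the transition state and an N6-C9 bond order of 0.62. In terms of progress, N6-C3 has covered 55% of the way to its product bond order, and N6-C9 has covered 47% of the way to its product bond order. Averaged over the pair, the two forming and breaking bonds have made 51% of their change in bond order on average. On the position of the saddle point, the blind forecast that the transition state would be late does not hold: the transition state is central.

The chain that becomes the open end can be followed the same way. There the calculation gives a C9-C5 bond order of 1.35 at the transition state and a C9-O8 bond order of 1.77.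

What remains is the cost. A convention applies to the energies: unless something else is named, an energy here is an electronic energy at M06-2X/def2-TZVP on geometries from B3LYP-D3(BJ)/def2-SVP in the gas phase, and a barrier is counted from the minimum at the reactant end of the path. For the step as a whole the calculation gives a 66.4 kcal/mol reaction energy in electronic energy between the minima at the two ends of the path at M06-2X/def2-TZVP//B3LYP-D3(BJ)/def2-SVP in the gas phase. For the climb to the saddle point it gives a barrier of 98.8 kcal/mol in electronic energy above the minimum at the reactant end of the path at M06-2X/def2-TZVP//B3LYP-D3(BJ)/def2-SVP in the gas phase. On that height, the blind forecast of 75.0 kcal/mol for the barrier in electronic energy above the minimum at the reactant end of the path at M06-2X/def2-TZVP//B3LYP-D3(BJ)/def2-SVP in the gas phase lies 23.8 kcal/mol under the calculated value.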